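Look at what stands on the reacting atoms before anything else. Start with the alkene, `[CH2:6]=[CH:9]COC(=O)C=C`. C6 is a bare methylene end, while C9 carries one hydrogen and a methylene group leading to the ester oxygen. The second carbon-carbon double bond stands on the far side of the ester group. The partner, `[N-:2]=[N+:4]=[O:5]`, is a row of three atoms: N2 at one end with the formal negative charge, N4 in the middle with the positive one, and O5 at the other end. The step as drawn is `[N-:2]=[N+:4]=[O:5].C=CC(=O)OC[CH:9]=[CH2:6]>>C=CC(=O)OC[C@@H:9]1[N:2]=[N:4][O:5][CH2:6]1`.

As drawn, from left to right, this step is a 1,3-dipolar cycloaddition of nitrous oxide to an alkene.

What has to change? O5-C6 and N2-C9 form, and these two new bonds close a ring of five atoms. C6-C9 drops to a single bond, and O5-N4 drops to a single bond.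

How high should the climb be? The forecaster reasoned that the cumulated system of nitrous oxide was unusually stable. It reasoned that bending this system into the ring geometry would be costly. The forecaster judged the alkene to be unactivated, with the ester group too remote to take part. The forecaster expected a barrier characteristic of nitrous oxide adding to a simple alkene.

And the energy of the whole step? The forecaster reasoned that two new sigma bonds would replace the carbon-carbon pi bond and roughly one pi bond of the dipole. It thought that the weak nitrogen-oxygen single bond of the ring would offset part of that gain. It thought that losing the stability of the linear dipole would do the same. The forecaster expected a modestly exothermic step.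

Here the level is ωB97M-V/def2-TZVP//B3LYP-D3(BJ)/def2-SVP in the gas phase, energies are told in electronic energy and a barrier is measured from the separated molecules, save where something else is named.

So how high is the saddle point? The calculation gives a 27.8 kcal/mol barrier at ωB97M-V/def2-TZVP//B3LYP-D3(BJ)/def2-SVP in the gas phase, in electronic energy, above the separated molecules. As for this climb, the blind forecast of 29.0 kcal/mol for the barrier in electronic energy above the separated molecules at ωB97M-V/def2-TZVP//B3LYP-D3(BJ)/def2-SVP in the gas phase turned out 1.2 kcal/mol too high, which counts as a hit.

Now change the kind of energy. What does zero-point energy do? The barrier, counted from the separated molecules, rises by 1.5 kcal/mol when electronic energy with zero-point energy takes the place of electronic energy at B3LYP-D3(BJ)/def2-SVP in the gas phase. And enthalpy? The barrier, counted from the separated molecules, moves by 0.5 kcal/mol when enthalpy takes the place of electronic energy at B3LYP-D3(BJ)/def2-SVP in the gas phase: the two values count as about the same. And free energy? The same saddle point now stands at a 40.6 kcal/mol barrier at ωB97M-V/def2-TZVP//B3LYP-D3(BJ)/def2-SVP in the gas phase, in free energy (harmonic, 1 atm), above the separated molecules. The barrier, counted from the separated molecules, rises by 12.8 kcal/mol when free energy (harmonic, 1 atm) takes the place of electronic energy at B3LYP-D3(BJ)/def2-SVP in the gas phase. Treating the low modes after Grimme, you arrive at a 40.8 kcal/mol barrier at ωB97M-V/def2-TZVP//B3LYP-D3(BJ)/def2-SVP in the gas phase, in free energy (low modes after Grimme, 1 atm), above the separated molecules.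

What about the standard state? The standard state of a free energy for dissolved species is the fixed concentration, in moles per litre, at which each species is counted, in place of a fixed pressure. Counted that way, the saddle point stands at a 38.7 kcal/mol barrier at ωB97M-V/def2-TZVP//B3LYP-D3(BJ)/def2-SVP in the gas phase, in free energy (harmonic, 1 M), above the separated molecules. With the low modes after Grimme, you arrive at a 39.0 kcal/mol barrier at ωB97M-V/def2-TZVP//B3LYP-D3(BJ)/def2-SVP in the gas phase, in free energy (low modes after Grimme, 1 M), above the separated molecules.

Where does the step lead? The step has a -11.8 kcal/mol reaction energy at ωB97M-V/def2-TZVP//B3LYP-D3(BJ)/def2-SVP in the gas phase, in electronic energy, between the separate, relaxed molecules of the two sides. The blind forecast of -15.0 kcal/mol for the reaction energy in electronic energy between the separate, relaxed molecules of the two sides at ωB97M-V/def2-TZVP//B3LYP-D3(BJ)/def2-SVP in the gas phase turned out 3.2 kcal/mol too low. The path has a -10.1 kcal/mol reaction energy at ωB97M-V/def2-TZVP//B3LYP-D3(BJ)/def2-SVP in the gas phase, in electronic energy, between the minima at the two ends of the path. The path also has a -5.4 kcal/mol reaction energy at B3LYP-D3(BJ)/def2-SVP in the gas phase, in electronic energy, between the minima at the two ends of the path.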